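Student: If I know the median barrier of a class of reactions, how far can that one number stand in for a single member?

How far a class's median can stand in for one of its members is a question best put to one concrete case, and the case begins with its structures. The whole change is written `C=[C:3]=[CH2:4].N=[C:5]=[O:7]>>[H]/N=[C:5]1/[O:7][C:3](=C)[CH2:4]1`. One partner is `C=[C:3]=[CH2:4]`, a chain of three carbon atoms joined by two double bonds, in which C3 is the central carbon and C4 is a methylene end. The other partner is `N=[C:5]=[O:7]`, in which C5 stands between a nitrogen atom and O7, double-bonded to both. The product is `[H]/N=[C:5]1/[O:7][C:3](=C)[CH2:4]1`.

Now read the product against the two partners. C4-C5 forms and C3-O7 forms, so a ring of four atoms closes. C4-C3 drops to a single bond. C5-O7 drops to a single bond. The second double bond of the three-carbon chain stays where it was and now points out of the ring from C3. The double bond from C5 to nitrogen also stays, outside the ring. At the saddle point the four reacting atoms themselves make up a ring of four atoms.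

How high is the climb to that saddle point? One convention is needed beforehand: unless something else is named, an energy here is an electronic energy at ωB97M-V/def2-TZVP on geometries from B3LYP-D3(BJ)/def2-SVP in the gas phase, and a barrier is counted from the complex of the two partners. For this pair of partners the calculation finds a 55.9 kcal/mol barrier in electronic energy above the complex of the two partners at ωB97M-V/def2-TZVP//B3LYP-D3(BJ)/def2-SVP in the gas phase. On the far side of the path stands a reaction energy of -5.4 kcal/mol in electronic energy between the minima at the two ends of the path at ωB97M-V/def2-TZVP//B3LYP-D3(BJ)/def2-SVP in the gas phase.

Only now do we turn to the class, and we ask what ties its members to one another and over which reactions its numbers are counted.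

What makes these reactions one class: C4-C5 and C3-O7 form, and C4-C3 and C5-O7 change their bond order; two reactant molecules; the RGD1 data set, computed anew at B3LYP-D3(BJ)/def2-SVP. Nothing else is shared by rule. The numbers of the class are counted over 40 of the reactions of this class from the RGD1 data set that we have computed anew, each with a path of our own that joins its two ends.

The anchor that these reactions supply is a median barrier of the class of 58.0 kcal/mol in electronic energy above the complex of the two partners. That number is a median, and it is not this reaction's barrier. What does the card say for our reaction when our reaction is taken out of the count? Here the class card's estimate of 58.7 kcal/mol for the barrier in electronic energy above the complex of the two partners at ωB97M-V/def2-TZVP//B3LYP-D3(BJ)/def2-SVP in the gas phase, made without this reaction, came out 2.8 kcal/mol too high. How good is this way of estimating across the set? Testing the card on itself yields a mean absolute error of 12.3 kcal/mol for the card's own estimate of the barrier in electronic energy (the median of the other members), each member left out in turn. As a count, for 5% of the members the left-out estimate lies within two kcal/mol of the calculated barrier.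

The same game can be played with the two new bonds at the saddle point. The class shows a median C4-C5 length of 1.84 Å at the transition states of the class and a median C3-O7 length of 2.13 Å. For the carbon-carbon bond, the class card's estimate of 1.83 Å for C4-C5 at the transition state, made without this reaction, came out 0.02 Å too short. For the carbon-oxygen bond, the class card's estimate of 2.14 Å for C3-O7 at the transition state, made without this reaction, came out 0.06 Å too long. The optimised saddle point of this reaction has lengths of 1.85 Å for C4-C5 and 2.08 Å for C3-O7 at the transition state. Which of the two new bonds has come further there? A word on the yardstick: by bond order is meant the Wiberg bond order in the IAO basis, at B3LYP-D3(BJ)/def2-SVP. By that yardstick, at the transition state, C3-O7 is less advanced than C4-C5.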